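`C=C[C:8]#[N+:2][O-:6].CC(=O)C1=CC(=O)[CH:4]=[CH:1]C1=O`

Start with the ring of five atoms in which the bonds change: C8, N2 and O6 from one molecule, C4 and C1 from the other. Here is the reaction as drawn, and I want you to keep those labels in front of you: `C=C[C:8]#[N+:2][O-:6].CC(=O)C1=CC(=O)[CH:4]=[CH:1]C1=O>>C=C[C:8]1=[N:2][O:6][C@@H:4]2C(=O)C=C(C(C)=O)C(=O)[C@H:1]12`. The step drawn here, read from left to right, is a 1,3-dipolar cycloaddition of a nitrile oxide to an alkene.

Read the left-hand side with me. In the nitrile oxide, a chain runs C8, N2, O6: C8 is triple-bonded to N2, N2 carries the positive formal charge, and O6 carries the negative one. C8 also bears a vinyl group. The other molecule is a six-membered ring with two ketone carbonyls in it, an acetyl group on one ring carbon, and two ring double bonds. C1 and C4 are the two hydrogen-bearing carbons of one of those double bonds, and each is joined to a ring carbonyl carbon. The ring double bond that holds the acetyl group stands as it was in the drawn product.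

Now the right-hand side. Two bonds form: C8-C1 and O6-C4. The five atoms close into a new ring, fused to the six-membered ring along C1-C4. C1-C4 drops to a single bond, and C8-N2 drops to a double bond. You will find both formal charges gone from the drawing.

You need two conventions for the walk along the path. For the energies, what follows is electronic energy at B3LYP-D3(BJ)/def2-SVP in the gas phase wherever nothing else is named, with each barrier counted from the complex of the two partners. For the bonds, the bond orders are of Wiberg's kind, in the IAO basis.

Take C8-C1 and O6-C4 on the climb. 26% into the stretch of the path in which the bonds change, the electronic energy at B3LYP-D3(BJ)/def2-SVP in the gas phase stands at 12.3 kcal/mol above the complex of the two partners; C8-C1 is 2.32 Å long (bond order 0.17), O6-C4 is 2.38 Å long (0.14). Where does the transition state lie? The transition state comes at 40% of the stretch of the path in which the bonds change. How high is the barrier? You are looking at a barrier in electronic energy above the complex of the two partners at B3LYP-D3(BJ)/def2-SVP in the gas phase that comes to 14.0 kcal/mol. Next to it stands a barrier in electronic energy above the complex of the two partners at ωB97M-V/def2-TZVP//B3LYP-D3(BJ)/def2-SVP in the gas phase that comes to 16.0 kcal/mol. How far have the two forming bonds come at that saddle point? The two forming bonds have made 30% of their change in bond order at the transition state, on average: by that measure (under 40% early, over 60% late) it is early; where it lies on the way, in per cent of the stretch, is another measure. The path has a single stage.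

Now look again at C8-C1 and O6-C4, on the other side of the barrier. 98% into the stretch of the path in which the bonds change, the electronic energy at B3LYP-D3(BJ)/def2-SVP in the gas phase stands at 18.2 kcal/mol below the complex of the two partners; C8-C1 is 1.57 Å long (bond order 0.92), O6-C4 is 1.61 Å long (0.82). At 98% of that stretch the path is not yet at its end: the energy there lies 4.8 kcal/mol above the minimum at the product end of the path. The calculation gives a reaction energy in electronic energy between the minima at the two ends of the path at B3LYP-D3(BJ)/def2-SVP in the gas phase that comes to -23.0 kcal/mol. On the same geometries the more reliable ωB97M-V/def2-TZVP gives this step a reaction energy of -33.5 kcal/mol.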